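Bonds to make and break in `N#Cc1ccc([S@:6]([CH2:7][CH:8]=[CH2:2])=[O:1])cc1>>N#Cc1ccc([S:6][O:1][CH2:2][CH:8]=[CH2:7])cc1`: C2-O1 forms and C7-S6 breaks. Note for later on the reactant: it's a sulfoxide, with S6 drawn double-bonded to O1 and carrying two carbon groups, and S6 is a stereocentre as drawn. One of those groups is a benzene ring with a cyano group para to sulfur. The other is a three-carbon chain: C7 is the methylene on S6, C8 is the middle carbon with one hydrogen, and C2 is a methylene end, double-bonded to C8. Nothing but hydrogen sits on C7, C8 or C2. At the transition state, the reacting atoms S6, C7, C8, C2 and O1 form a ring of five atoms. Around that ring, S6-O1 drops to a single bond, C2-C8 drops to a single bond, and C8-C7 rises to a double bond. What's new in the product, a sulfenate ester, is the chain on oxygen: O1 bears both S6 and C2, S6 has the ring carbon and O1 as its two neighbours, and C7 is now the methylene end of the double bond.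

A card (a summary in numbers, counted over reactions of one class) of this reaction's class rests on 32 reactions that we have computed ourselves; each is, as drawn, a [2,3]-sigmatropic rearrangement of an allylic sulfoxide or selenoxide (the Mislow-Evans type); all of them start from an allyl methyl sulfoxide with a group on the middle carbon or an (E) group on the far end carbon of the allyl part, or a sulfoxide with an unsubstituted allyl group and a carbon group other than methyl on sulfur; they have 11 to 15 non-hydrogen atoms in all. At ωB97M-V/def2-TZVP//B3LYP-D3(BJ)/def2-SVP in the gas phase, all energies are electronic; a barrier counts from the minimum at the reactant end of the path. The card's barriers have a median of 24.4 kcal/mol; eight of ten lie between 23.0 kcal/mol and 26.3 kcal/mol. On its own members, one left out at a time, the card's estimate errs by 1.3 kcal/mol on the mean and stays within two kcal/mol for 81% of them. The other members' median gives this reaction 24.5 kcal/mol. The barrier that the calculation finds for this reaction is 23.0 kcal/mol. Of the card's barriers eight in ten fill a range, and this one lies at its lower edge, within 0.1 kcal/mol of that end. Estimate and calculation lie 1.5 kcal/mol apart, the estimate too high; on the mean the card errs by 1.3 kcal/mol, so this miss is about as large. At the saddle point, eight of ten of the card's reactions show C2-O1 at 2.03 Å to 2.13 Å; estimate 2.06 Å, calculation 2.14 Å; eight of ten of the card's reactions show C7-S6 at 2.44 Å to 2.61 Å; estimate 2.48 Å, calculation 2.48 Å.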